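The forecaster thought of two reluctant partners the moment the structures appeared. I write the step down: `Br[c:1]1[cH:6][cH:5]o[cH:4]1.FC(F)[CH:2]=[O:3]>>FC(F)[C@@H:2]1[C@H:5]2O[C@H:4]([C:1](Br)=[CH:6]2)[O:3]1`. As drawn, from left to right, this step is a hetero-Diels-Alder reaction of a diene with a heterodienophile. Partner A is `Br[c:1]1[cH:6][cH:5]o[cH:4]1`, which bears C1, C4, C5 and C6, and partner B is `[O:3]=[CH:2]C(F)F`, which bears C2 and O3.

I read the atoms off the drawing. Bromine sits on C1. C4 and C5 are the two ring carbons joined to the ring oxygen. C6 carries a hydrogen and links C1 to C5. C2 is the carbonyl carbon, and it bears the difluoromethyl group. O3 is the carbonyl oxygen. Two bonds form: C5-C2 and C4-O3. C6-C1 rises to a double bond in the product. C5-C6 and C1-C4 drop to single bonds. C2-O3 drops to a single bond. The bromine stays on C1.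

Now back to the reasoning, one step at a time. The forecaster reasoned that the ring would have to give up its special stabilisation. It thought the carbon-oxygen pi bond too strong and too polarized for a good partner. Joining two molecules should also carry a large entropic cost. The forecaster expected all of this to show in the free-energy barrier. The difluoromethyl group should drain density from C2 and make it a good electrophile. The forecaster reasoned that C2 would be attacked first. C5-C2 should then be the advanced bond. The forecaster expected C4-O3 to stay long since oxygen would trail in bonding to a ring carbon. The forecaster concluded from the uneven bond formation and a weak driving force that the transition state would be central.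

Now I open the calculation. The saddle point has a single imaginary frequency of 485i cm-1. Along the path the bonds change in one stage.

I take the carbon-carbon bond now. The path finishes with C5-C2 at 1.57 Å at the product end of the path. Stepping back to the saddle point, I find C5-C2 at 1.87 Å at the transition state. The forecast of 2.05 Å for C5-C2 is 0.18 Å longer than the calculated value.

The carbon-oxygen bond is my next stop. The path finishes with C4-O3 at 1.45 Å at the product end of the path. At the saddle point I see C4-O3 at 2.03 Å at the transition state. The forecast of 2.38 Å for C4-O3 is 0.35 Å longer than the calculated value.

I want a second measure now. Bond orders are Wiberg bond orders in the IAO basis and charges are IAO charges, at B3LYP-D3(BJ)/def2-SVP. How far have the two new bonds come? The saddle point carries a bond order of 0.58 for C5-C2 at the transition state and a bond order of 0.36 for C4-O3. The ring carbons are joined by a bond order of 1.57 for C6-C1, a bond order of 1.19 for C5-C6 and a bond order of 1.23 for C1-C4. The carbonyl shows a bond order of 1.36 for C2-O3. C5-C2 stands at 61% of its change in bond order, and C4-O3 stands at 39% of its change in bond order. The two forming bonds have made 50% of their change in bond order on average. The blind forecast that the transition state would be central holds: the transition state is central. C5-C2 is further along than C4-O3 at the transition state. Of the stretching of the two forming bonds in the imaginary mode, C5-C2 makes up 57%.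

Where does the charge go? Partner A has given up 0.31 e of charge at the transition state, and partner B has taken up 0.31 e of charge at the transition state.

Energies remain. The setting, unless another is named: free energy (low modes after Grimme, 1 M), ωB97M-V/def2-TZVP//B3LYP-D3(BJ)/def2-SVP, the gas phase, with a barrier measured from the separated molecules. I begin with the frontier orbitals: the gap from the HOMO of partner B to the LUMO of partner A at B3LYP-D3(BJ)/def2-SVP, 7.7 eV, is larger than the gap from the HOMO of partner A to the LUMO of partner B at B3LYP-D3(BJ)/def2-SVP, 4.6 eV. Now the price of reaching the saddle point. The 27.3 kcal/mol of electronic energy to distort partner A, the 18.2 kcal/mol of electronic energy to distort partner B and the electronic interaction energy of -29.8 kcal/mol between them add up to the barrier of 15.7 kcal/mol in electronic energy above the separated molecules at B3LYP-D3(BJ)/def2-SVP in the gas phase. The step as a whole closes with a reaction energy that comes to 10.4 kcal/mol between the separate, relaxed molecules of the two sides, in free energy (low modes after Grimme, 1 M) at ωB97M-V/def2-TZVP//B3LYP-D3(BJ)/def2-SVP in the gas phase.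

The height itself is what I came for. Level after level on the same structures (the saddle point and the minima on both sides, from B3LYP-D3(BJ)/def2-SVP), the barrier in free energy (low modes after Grimme, 1 M) above the separated molecules in the gas phase reads 29.6 kcal/mol at B3LYP-D3(BJ)/def2-SVP, 33.3 kcal/mol at B3LYP-D3(BJ)/def2-TZVP, 28.8 kcal/mol at M06-2X/6-31G(d), 34.5 kcal/mol at ωB97X-D/def2-TZVP and 31.7 kcal/mol at ωB97M-V/def2-TZVP. The blind forecast of 31.0 kcal/mol for the barrier in free energy (low modes after Grimme, 1 M) above the separated molecules at ωB97M-V/def2-TZVP//B3LYP-D3(BJ)/def2-SVP in the gas phase lies 0.7 kcal/mol under the calculated value and counts as a hit.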